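The bonds to make and break can be read from `Fc1c(F)c(F)c(C[C:8]#[CH:2])c(F)c1F.C1CO[BH:9]O1>>Fc1c(F)c(F)c(C[C:8](=[CH2:2])[B:9]2OCCO2)c(F)c1F`: C8-B9 forms, C2-H9 forms and B9-H9 breaks. C2 is the terminal alkyne carbon, and C8 carries the methylene group that links it to the ring with five fluorines. So boron ends on C8 and H9 ends on C2. The boron reagent is drawn as a five-membered ring.

The step drawn here, read from left to right, is a hydroboration of an alkyne by a free monomeric borane, boron and hydrogen adding to one side over four centres.

How high is the climb to the saddle point of this step? Is that one number, or does it depend on the kind of energy, the level and the medium? And how far apart do the quoted values lie?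

To fix one reference, the level is ωB97M-V/def2-TZVP//B3LYP-D3(BJ)/def2-SVP in the gas phase, the energies are given in electronic energy and a barrier is counted from the separated molecules, unless something else is named. On that footing the calculation finds a barrier that comes to 32.5 kcal/mol in electronic energy above the separated molecules at ωB97M-V/def2-TZVP//B3LYP-D3(BJ)/def2-SVP in the gas phase.

Now I walk through the kinds of energy, starting from that bare electronic value. With zero-point energy included, the saddle point comes out at a barrier that comes to 32.8 kcal/mol in electronic energy with zero-point energy above the separated molecules at ωB97M-V/def2-TZVP//B3LYP-D3(BJ)/def2-SVP in the gas phase. The enthalpy version is a barrier that comes to 32.3 kcal/mol in enthalpy above the separated molecules at ωB97M-V/def2-TZVP//B3LYP-D3(BJ)/def2-SVP in the gas phase.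

The free energy of activation is the difference in free energy between the saddle point and the separated reactants in their standard state, the quantity that enters the rate expression of transition-state theory.

In the harmonic treatment, the calculation has a barrier that comes to 46.1 kcal/mol in free energy (harmonic, 1 atm) above the separated molecules at ωB97M-V/def2-TZVP//B3LYP-D3(BJ)/def2-SVP in the gas phase. Treating the low modes after Grimme yields a barrier that comes to 46.5 kcal/mol in free energy (low modes after Grimme, 1 atm) above the separated molecules at ωB97M-V/def2-TZVP//B3LYP-D3(BJ)/def2-SVP in the gas phase. Changing the standard state brings a barrier that comes to 44.2 kcal/mol in free energy (harmonic, 1 M) above the separated molecules at ωB97M-V/def2-TZVP//B3LYP-D3(BJ)/def2-SVP in the gas phase. The low-mode treatment at that same standard state yields a barrier that comes to 44.6 kcal/mol in free energy (low modes after Grimme, 1 M) above the separated molecules at ωB97M-V/def2-TZVP//B3LYP-D3(BJ)/def2-SVP in the gas phase. Seen from the level of the geometries, going from electronic energy to free energy (low modes after Grimme, 1 M) at B3LYP-D3(BJ)/def2-SVP in the gas phase raises the barrier, counted from the separated molecules, by 12.1 kcal/mol.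

Next I keep the structures and swap the functional and the basis. On the geometries optimised at B3LYP-D3(BJ)/def2-SVP, the saddle point's and those of the minima on both sides, the barrier in electronic energy above the separated molecules in the gas phase comes to 27.9 kcal/mol at B3LYP-D3(BJ)/def2-SVP, 22.1 kcal/mol at PBE0-D3(BJ)/def2-SVP, 28.9 kcal/mol at PBE0-D3(BJ)/def2-TZVP, 33.2 kcal/mol at ωB97X-D/def2-TZVP and 32.5 kcal/mol at ωB97M-V/def2-TZVP. Each of these can also be held against the level that made the geometries. With B3LYP-D3(BJ)/def2-SVP as the reference, PBE0-D3(BJ)/def2-SVP//B3LYP-D3(BJ)/def2-SVP gives a barrier, counted from the separated molecules, that is 5.8 kcal/mol lower, in electronic energy in the gas phase. Then, with B3LYP-D3(BJ)/def2-SVP as the reference, PBE0-D3(BJ)/def2-TZVP//B3LYP-D3(BJ)/def2-SVP moves the barrier, counted from the separated molecules, by no more than 1.0 kcal/mol, in electronic energy in the gas phase: the two values count as about the same. And with B3LYP-D3(BJ)/def2-SVP as the reference, ωB97X-D/def2-TZVP//B3LYP-D3(BJ)/def2-SVP gives a barrier, counted from the separated molecules, that is 5.3 kcal/mol higher, in electronic energy in the gas phase.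

What does a continuum solvent do to the barrier? For the polar medium, the barrier, counted from the separated molecules, moves by 0.2 kcal/mol on the way from the gas phase into a conductor-like polarizable continuum model of acetonitrile, at B3LYP-D3(BJ)/def2-SVP, in electronic energy: the two values count as about the same. With the second model, the barrier, counted from the separated molecules, moves by 0.2 kcal/mol on the way from the gas phase into the SMD (solvation model based on density) continuum model of acetonitrile, at B3LYP-D3(BJ)/def2-SVP, in electronic energy: the two values count as about the same. Turning to the aromatic medium, the barrier, counted from the separated molecules, moves by 0.1 kcal/mol on the way from the gas phase into a conductor-like polarizable continuum model of toluene, at B3LYP-D3(BJ)/def2-SVP, in electronic energy: the two values count as about the same. Its second model gives this: the barrier, counted from the separated molecules, moves by 0.5 kcal/mol on the way from the gas phase into the SMD (solvation model based on density) continuum model of toluene, at B3LYP-D3(BJ)/def2-SVP, in electronic energy: the two values count as about the same.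

Now for where the step leads. The step has a reaction energy of -46.6 kcal/mol in electronic energy between the minima at the two ends of the path at ωB97M-V/def2-TZVP//B3LYP-D3(BJ)/def2-SVP in the gas phase. The geometry level has a reaction energy of -48.1 kcal/mol in electronic energy between the minima at the two ends of the path at B3LYP-D3(BJ)/def2-SVP in the gas phase.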